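What the forecaster could see was the pair of drawn structures, the list of bonds that change, and the method to be used; what it could not see was any computed energy, length or bond order. The reactant `C[C:3](=O)[C:1](N)(O)[CH:4]=[C:2]=N` carries an acetyl group, an amino group and a hydroxyl group on the saturated carbon C1, and C1 is joined through C4 to C2, the middle atom of a cumulated carbon-carbon-nitrogen unit. In the product `[H]/N=[C:2]([C:3](C)=O)/[CH:4]=[C:1](/N)O` the acetyl carbon C3 sits on C2. Read from the drawings, C1-C3 breaks and C3-C2 forms, while C1-C4 rises to a double bond and C2-C4 drops to a single bond. The reacting atoms C1, C4, C2 and C3 make a ring of four atoms at the transition state.

The forecaster reasoned, mistakenly, that the amino and hydroxyl groups on C1 would take up the electron pair left as the acetyl group departs; both are in fact lone-pair donors, not acceptors. It reasoned that C2 would be the site open to attack, and that the terminal nitrogen would accept the charge arriving there. The forecaster thought that the carbonyl carbon C3 could tolerate a partial electron deficit during its transfer. A push-pull character of this kind was expected to make the shift cheaper than an acyl migration on a plain hydrocarbon skeleton. Against this, the forecaster argued that a four-membered array with two partial carbon-carbon bonds would suffer from poor orbital overlap, and that the barrier would remain considerable. With a conjugated product and a helpful pairing of the two ends, the saddle point was expected to lie midway. The forecaster pictured both partial bonds as much stretched, and it expected the forming contact to be the longer of the two.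

Geometry is the natural place to begin. At the outset the optimised structure has C1-C3 measuring 1.56 Å at the reactant end of the path. The saddle point, identified by a single imaginary frequency of 826i cm-1, shows C1-C3 measuring 1.87 Å at the transition state. For this departing bond, the forecast of 2.10 Å for C1-C3 is 0.23 Å longer than the calculated value. The other contact of the migrating carbon appears as C3-C2 measuring 1.87 Å, on its way to C3-C2 measuring 1.53 Å at the product end of the path. The blind forecast of 2.20 Å for C3-C2 at the transition state is 0.33 Å longer than the calculated value.

How far the bonding has changed is a separate question from distance, and a convention is needed: charges are IAO charges and bond orders are Wiberg bond orders in the IAO basis, at B3LYP-D3(BJ)/def2-SVP. By that count C3-C2 has made 48% of its change in bond order at the transition state, and C1-C3 has made 47% of its change in bond order. The two bonds of the carbon chain appear as C1-C4 with a bond order of 1.10 and C2-C4 with a bond order of 1.21. Regarding the position of the saddle point along the path, the blind forecast that the transition state would be central holds: this is a central transition state.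

The energies remain, and they too need their convention: barriers are counted from the minimum at the reactant end of the path; unless something else is named they are given in electronic energy, in the gas phase, at ωB97M-V/def2-TZVP//B3LYP-D3(BJ)/def2-SVP. Between its end points the step has a reaction energy of -11.9 kcal/mol in electronic energy between the minima at the two ends of the path at ωB97M-V/def2-TZVP//B3LYP-D3(BJ)/def2-SVP in the gas phase. The acetyl shift is found to have a barrier in electronic energy above the minimum at the reactant end of the path at ωB97M-V/def2-TZVP//B3LYP-D3(BJ)/def2-SVP in the gas phase that comes to 68.9 kcal/mol. As to the height of this climb, the blind forecast of 31.0 kcal/mol for the barrier in electronic energy above the minimum at the reactant end of the path at ωB97M-V/def2-TZVP//B3LYP-D3(BJ)/def2-SVP in the gas phase lies 37.9 kcal/mol under the calculated value.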